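Start with the drawing. One partner is the nitrile oxide `Br[C:5]#[N+:2][O-:1]`. Bromine sits directly on C5, C5 is joined to N2 by a triple bond, and N2 carries O1, with a formal plus charge on N2 and a formal minus charge on O1. The other partner is the alkyne `COB(OC)[C:6]#[CH:9]`. C6 carries the boron with its two methoxy groups, and C9 at the other end of the triple bond carries one hydrogen. The nitrile oxide brings three reacting atoms in a row, C5, N2 and O1, and the alkyne brings two, C6 and C9. Those five atoms close a five-membered ring, and the partners can meet in two ways.

One way is `Br[C:5]#[N+:2][O-:1].COB(OC)[C:6]#[CH:9]>>COB(OC)[c:6]1[o:1][n:2][c:5](Br)[cH:9]1`. Here C5-C9 forms and O1-C6 forms. The boron then stands on the ring carbon bonded to O1, and the bromine-bearing C5 has C9 as its neighbour, with the hydrogen on C9. The product is `COB(OC)c1cc(Br)no1`. This is the substituted carbon at oxygen path.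

The other way is `Br[C:5]#[N+:2][O-:1].COB(OC)[C:6]#[CH:9]>>COB(OC)[c:6]1[c:5](Br)[n:2][o:1][cH:9]1`. Here C5-C6 forms and O1-C9 forms. The boron now stands on C6, right beside the bromine-bearing C5, and the hydrogen-bearing C9 is bonded to O1. The product is `COB(OC)[c:6]1[cH:9][o:1][n:2][c:5]1Br`. This is the substituted carbon at carbon path. Both drawn products keep the bromine on C5 and the boron on C6, and in each the two triple bonds of the partners are gone.

Which way round should the ends meet, judging from the drawings alone? The forecaster reasoned that O1 would be the electron-rich end of the nitrile oxide and C5 the electrophilic end. It reasoned that the empty orbital on boron would drain density from the triple bond. The remote carbon C9 would then be the electrophilic site, and C6 would be the place where negative charge next to boron could be stabilized. O1 should then bond to C9 and C5 should bond to C6. The forecaster expected that the substituted carbon at carbon path would have the lower barrier.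

Here the level is ωB97M-V/def2-TZVP//B3LYP-D3(BJ)/def2-SVP in the gas phase, energies are told in electronic energy and a barrier is measured from the separated molecules, save where something else is named. On the two barriers, the blind forecast that the substituted carbon at carbon path would have the lower barrier does not hold: the barrier in electronic energy above the separated molecules at ωB97M-V/def2-TZVP//B3LYP-D3(BJ)/def2-SVP in the gas phase on the substituted carbon at oxygen path, 8.6 kcal/mol, and that on the substituted carbon at carbon path, 9.2 kcal/mol, are about the same.

Now to the geometry of each path at its transition state, where the reacting atoms form a ring of five atoms. Taking the paths in the order drawn, the optimised structure has lengths of 2.21 Å for C5-C9 and 2.55 Å for O1-C6 at the transition state of the substituted carbon at oxygen path. The second transition state has lengths of 2.31 Å for C5-C6 and 2.26 Å for O1-C9 at the transition state of the substituted carbon at carbon path.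

Back to the two barriers. Set side by side, the barrier in electronic energy above the separated molecules at ωB97M-V/def2-TZVP//B3LYP-D3(BJ)/def2-SVP in the gas phase of the substituted carbon at carbon path and that of the substituted carbon at oxygen path lie 0.6 kcal/mol apart, which counts as about the same. The substituted carbon at oxygen path and the substituted carbon at carbon path lie too close to name a winner.

What then sets the two transition states apart? By bond order is meant the Wiberg bond order in the IAO basis, at B3LYP-D3(BJ)/def2-SVP. How far have the two new bonds come on each path? Judged that way, the mean share of their change in bond order that the two forming bonds have made at the transition state of the substituted carbon at oxygen path, 16%, and that at the transition state of the substituted carbon at carbon path, 18%, are about the same. The transition state is early in both paths. How evenly do the two forming bonds share that progress? The calculation finds that the synchronicity at the transition state of the substituted carbon at oxygen path, 0.74, is smaller than that at the transition state of the substituted carbon at carbon path, 0.99. For the second path, O1-C9 and C5-C6 are about equally far along at the transition state of the substituted carbon at carbon path.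

The two rings at the ends of the paths can be compared too. In the calculation, the reaction energy in electronic energy between the separate, relaxed molecules of the two sides at ωB97M-V/def2-TZVP//B3LYP-D3(BJ)/def2-SVP in the gas phase on the substituted carbon at oxygen path, -88.6 kcal/mol, and that on the substituted carbon at carbon path, -88.0 kcal/mol, are about the same. One last check uses the method that produced the geometries, and there the barrier in electronic energy above the separated molecules at B3LYP-D3(BJ)/def2-SVP in the gas phase on the substituted carbon at carbon path, 4.9 kcal/mol, is higher than that on the substituted carbon at oxygen path, 3.3 kcal/mol.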